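Reading the groups off the drawing: `C[C:8](=O)[N:4](C)/[C:3](C)=[N:7]/c1cccc([N+](=O)[O-])c1>>C[C:8](=O)[N:7](c1cccc([N+](=O)[O-])c1)/[C:3](C)=[N:4]/C`. As drawn, from left to right, this step is a 1,3-shift of an acyl group between the two nitrogens of an amidine.

In the reactant, C3 is the amidine carbon: it carries a methyl group, a single bond to N4 and a double bond to N7. N4 has three carbon neighbours: C3, a methyl group and the acetyl carbon C8. C8 carries its carbonyl oxygen and a methyl group besides its bond to N4. N7 has two neighbours, C3 and a benzene ring. Neither N4 nor N7 carries a hydrogen. The benzene ring has a nitro group meta to N7, and it is the only ring in either structure. The nitro group is drawn with a formal positive charge on its nitrogen and a formal negative charge on one oxygen, and the molecule as a whole is neutral.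

Reactant and product are isomers: the same atoms, connected differently. C3 stands between N4 and N7, and the changes all lie among these three atoms and C8. C8-N7 forms and C8-N4 breaks. N4-C3 rises to a double bond and C3-N7 drops to a single bond. In the product, N7 bears the acetyl group, the nitrophenyl ring and C3, and N4 bears its methyl group and the double bond to C3.

Counted from the reactant at its lowest located minimum: electronic energies, gas phase, geometries from B3LYP-D3(BJ)/def2-SVP throughout. +1.8 kcal/mol: by so much this step's barrier moves from B3LYP-D3(BJ)/def2-SVP, 29.8 kcal/mol, to ωB97M-V/def2-TZVP, 31.6 kcal/mol. The 49 steps of its class computed alike show +1.4 kcal/mol in the median for that change, eight of ten between +0.8 kcal/mol and +2.0 kcal/mol: this step lies inside that span. In eight of ten or more of these steps the class's median, added to the barrier at B3LYP-D3(BJ)/def2-SVP, gave the barrier at ωB97M-V/def2-TZVP to within 0.6 kcal/mol: on a next step of the class computed alike allow for that much. This step's own sum, 31.2 kcal/mol, misses its barrier at ωB97M-V/def2-TZVP by 0.4 kcal/mol: within the allowance; taken as it is, the barrier at B3LYP-D3(BJ)/def2-SVP misses that at ωB97M-V/def2-TZVP by 1.8 kcal/mol; this step is itself among the 49 steps counted.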